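The reactant `C/[C:1](O[CH:2]=[O:8])=[CH:3]\N` carries a methyl group and an ester oxygen on C1. That oxygen leads on to the formyl carbon C2, which is doubly bonded to O8. C3 is the other end of the double bond from C1, and it bears the amino group.

Which bonds must change to reach `C[C:1]12O[CH:2]1[O:8][CH:3]2N`? C1-C2 forms and C3-O8 forms. As drawn, C1-C3 drops to a single bond and C2-O8 drops to a single bond. The reacting atoms C1, C2, O8 and C3 make a ring of four atoms. The new bond from C1 to C2 also closes a ring of three atoms with the ester oxygen, so the product is a fused bicycle.

What would one expect from these structures alone? The forecaster reasoned that the amino group on C3 would push electron density toward C1, and that C2 would be the electrophilic end of the carbonyl group. It therefore expected an attack of C1 on C2 to open the reaction, with O8 expected to swing onto C3 afterwards. The forecaster thought that a synchronous closure of four atoms would be orbitally disfavoured, so it expected a single transition state with two discernible stages. The forecaster judged that the small fused product should lie high in energy, and it expected the transition state to come late for that reason. The forecaster argued that the barrier should be high, and that the polar start would ease it only in part.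

Two conventions are needed for the walk along the path: bond orders are Wiberg bond orders in the IAO basis, and barriers are counted from the minimum at the reactant end of the path; unless something else is named they are given in electronic energy, in the gas phase, at B3LYP-D3(BJ)/def2-SVP.

Where do the two new contacts stand near the reactant end of the stretch? The calculation places a point there: 24% into the stretch of the path in which the bonds change, the electronic energy at B3LYP-D3(BJ)/def2-SVP in the gas phase stands at 49.6 kcal/mol above the minimum at the reactant end of the path; C1-C2 is 1.78 Å long (bond order 0.34), C3-O8 is 2.47 Å long (0.06).

The next thing to look at is the top of the path. For the climb the calculation gives a barrier of 60.1 kcal/mol in electronic energy above the minimum at the reactant end of the path at B3LYP-D3(BJ)/def2-SVP in the gas phase. On the same geometries it gives a barrier of 55.4 kcal/mol in electronic energy above the minimum at the reactant end of the path at ωB97M-V/def2-TZVP//B3LYP-D3(BJ)/def2-SVP in the gas phase. On the height, the blind forecast of 47.0 kcal/mol for the barrier in electronic energy above the minimum at the reactant end of the path at B3LYP-D3(BJ)/def2-SVP in the gas phase came out 13.1 kcal/mol too low.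

Where does that top lie among the bond changes? According to the calculation, the transition state lies at 49% of the stretch of the path in which the bonds change. On its position, the blind forecast that the transition state would be late does not hold: judged by how far the bond changes have come, the transition state is central.

What is left to do close to the product end? The contact between O8 and C3 is the one to watch there: 96% into the stretch of the path in which the bonds change, the electronic energy at B3LYP-D3(BJ)/def2-SVP in the gas phase stands at 44.6 kcal/mol above the minimum at the reactant end of the path; C1-C2 is 1.45 Å long (bond order 0.95), C3-O8 is 1.66 Å long (0.73).

Do the two new bonds change one after the other? By the calculation, C1-C2 is half changed at 34% of the stretch of the path in which the bonds change, and C3-O8 is half changed at 67% of that stretch. On the sequence, the blind forecast that C1-C2 would change before C3-O8 along the path holds: along the path C3-O8 lags behind C1-C2.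

Does that sequence split the path into separate parts? On the shape of the path, the forecast that the path would run in two stages does not hold: along the path the bonds change in one stage.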